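As drawn, the step reads `C/C=C/[CH:8]=[CH:9]\[CH:3]=[C:6](\OC)[CH3:1]>>C/C=C/[CH2:8]/[CH:9]=[CH:3]\[C:6](OC)=[CH2:1]`. On the left, H1 sits on C1, a methyl carbon attached to C6, and C6 also bears the methoxy group. The receiving carbon, C8, carries a propenyl chain, and the atoms C1, C6, C3, C9 and C8 link the two ends of the migration. In the drawing, H1-C1 breaks and H1-C8 forms. C1-C6 and C3-C9 each rise to a double bond, while C6-C3 and C9-C8 each drop to a single bond.

The step drawn here, read from left to right, is a [1,5]-sigmatropic hydrogen shift.

From the structures alone, one would expect the methoxy group on C6 to bring the barrier somewhat under that of a bare hydrocarbon. The forecaster reasoned that a methyl carbon-hydrogen bond would be the most demanding kind to break. It still expected a barrier a little below that of a simple hydrocarbon pentadiene. For the energy of the step, the forecaster reasoned that the product would lose one unit of conjugation and carry a less substituted terminal double bond. It concluded that the step should be mildly uphill.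

How high is the saddle point, and in what sense? It is one structure, yet its height can be quoted in several kinds of energy, each of them correct. Unless something else is named, an energy here is an electronic energy at ωB97M-V/def2-TZVP on geometries from B3LYP-D3(BJ)/def2-SVP in the gas phase, and a barrier is counted from the reactant at its lowest located minimum. The calculation finds a 46.6 kcal/mol barrier in electronic energy above the reactant at its lowest located minimum at ωB97M-V/def2-TZVP//B3LYP-D3(BJ)/def2-SVP in the gas phase. The blind forecast of 33.0 kcal/mol for the barrier in electronic energy above the reactant at its lowest located minimum at ωB97M-V/def2-TZVP//B3LYP-D3(BJ)/def2-SVP in the gas phase lies 13.6 kcal/mol under the calculated value.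

With zero-point energy included, the same saddle point carries a 43.5 kcal/mol barrier in electronic energy with zero-point energy above the reactant at its lowest located minimum at ωB97M-V/def2-TZVP//B3LYP-D3(BJ)/def2-SVP in the gas phase. The enthalpy of activation is the enthalpy difference between saddle point and reactant, which puts thermal energy and the pressure-volume term on top of the electronic energy with zero-point energy. For this kind of energy, the step has a 42.7 kcal/mol barrier in enthalpy above the reactant at its lowest located minimum at ωB97M-V/def2-TZVP//B3LYP-D3(BJ)/def2-SVP in the gas phase. Free energy comes next, with a 44.9 kcal/mol barrier in free energy (harmonic, 1 atm) above the reactant at its lowest located minimum at ωB97M-V/def2-TZVP//B3LYP-D3(BJ)/def2-SVP in the gas phase. A separate treatment of the low modes yields a 44.6 kcal/mol barrier in free energy (low modes after Grimme, 1 atm) above the reactant at its lowest located minimum at ωB97M-V/def2-TZVP//B3LYP-D3(BJ)/def2-SVP in the gas phase. At the other standard state, the two treatments stand at a 44.9 kcal/mol barrier in free energy (harmonic, 1 M) above the reactant at its lowest located minimum at ωB97M-V/def2-TZVP//B3LYP-D3(BJ)/def2-SVP in the gas phase and a 44.6 kcal/mol barrier in free energy (low modes after Grimme, 1 M) above the reactant at its lowest located minimum at ωB97M-V/def2-TZVP//B3LYP-D3(BJ)/def2-SVP in the gas phase.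

What remains is where the step leads, and this too can be quoted in more than one form. The path ends with a 5.6 kcal/mol reaction energy in electronic energy between the minima at the two ends of the path at ωB97M-V/def2-TZVP//B3LYP-D3(BJ)/def2-SVP in the gas phase. The calculation also has an 8.5 kcal/mol reaction energy in electronic energy between the minima at the two ends of the path at B3LYP-D3(BJ)/def2-SVP in the gas phase. The step shows a 7.9 kcal/mol reaction energy in electronic energy between the separate, relaxed molecules of the two sides at ωB97M-V/def2-TZVP//B3LYP-D3(BJ)/def2-SVP in the gas phase. The blind forecast of 5.0 kcal/mol for the reaction energy in electronic energy between the separate, relaxed molecules of the two sides at ωB97M-V/def2-TZVP//B3LYP-D3(BJ)/def2-SVP in the gas phase lies 2.9 kcal/mol under the calculated value.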